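Here is today's problem. Take the reaction `C/N=[CH:7]/[N:9]=[C:8](/C)[OH:6]>>C/N=[CH:7]/[OH:6].C[C:8]#[N:9]`, in which one chain molecule gives two products. How high is the barrier, and what is the reaction energy? Unless something else is named, an energy here is an electronic energy at B3LYP-D3/TZVP in the gas phase, and a barrier is counted from the reactant as the data set optimised it on its own. The RGD1 data set gives the energies, at B3LYP-D3/TZVP; ours, on the set's geometries, are the bond orders and charges, at B3LYP-D3(BJ)/def2-SVP; the set assigned the saddle point to this reaction with a trained classifier, and it reports no path followed from it at a DFT level.

Let us read the structures, you and I. In the reactant `C/N=[CH:7]/[N:9]=[C:8](/C)[OH:6]`, the carbon C7 carries a hydrogen, a double bond to a methylated nitrogen, and a single bond to N9. N9 is doubly bonded to C8, and C8 carries a methyl group and the hydroxyl oxygen O6. Now look at the products. In `C/N=[CH:7]/[OH:6]` the hydroxyl oxygen sits on C7, and in `C[C:8]#[N:9]` the atoms C8 and N9 share a triple bond.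

Which bonds change, then? Compare the two drawings. C7-O6 forms. C7-N9 breaks. C8-O6 breaks. The hydrogen on O6 stays on O6 in both drawings, so the hydroxyl group is handed over whole.

What kind of transition state does this ask for? Count the reacting atoms: C7, N9, C8 and O6. Each is bonded to the next, and the new bond closes the loop, so the reacting atoms form a ring of four atoms.

How tight is that ring at the saddle point? The calculation gives lengths of 1.73 Å for C7-O6 and 1.86 Å for C7-N9 and 1.68 Å for C8-O6 at the transition state.

How strong are the three contacts there? You need a yardstick for that: the bond orders are of Wiberg's kind, in the IAO basis and the charges are IAO charges, at B3LYP-D3(BJ)/def2-SVP on the data set's geometries. With it, the calculation gives a bond order of 0.55 for C7-O6 at the transition state, a bond order of 0.47 for C7-N9 and a bond order of 0.56 for C8-O6. What about the bond inside the nitrile fragment? For it the calculation gives a bond order of 2.22 for C8-N9.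

How far has each bond come? On the forming bond: C7-O6 stands at 49% of its change in bond order. On the two breaking bonds: C7-N9 stands at 60% of its change in bond order, and C8-O6 stands at 54% of its change in bond order. As an average, the three forming and breaking bonds have made 55% of their change in bond order on average. Do the changes go evenly? The calculation gives a synchronicity of 0.95 at the transition state. Where does the saddle point stand between the two sides? By these shares, the transition state is central.

Where does the charge sit in the ring? On the two carbons the calculation finds 0.24 e on C7 at the transition state and 0.28 e on C8. On the two heteroatoms it finds -0.35 e on N9 and -0.48 e on O6.

Now the question you were asked: how high is the climb to this four-membered ring? The calculation gives a barrier of 72.1 kcal/mol in electronic energy at B3LYP-D3/TZVP in the gas phase (above the reactant as the data set optimised it on its own).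

And where do the two products lie? The calculation gives a reaction energy of 6.3 kcal/mol in electronic energy at B3LYP-D3/TZVP in the gas phase (between the molecules of the two sides, each as the data set optimised it on its own).

What about the way back, from the two products to the chain? For that direction the calculation gives a reverse barrier in electronic energy at B3LYP-D3/TZVP in the gas phase (above the separate products, each as the data set optimised it on its own) that comes to 65.8 kcal/mol.

In short: a barrier of 72.1 kcal/mol in electronic energy at B3LYP-D3/TZVP in the gas phase (above the reactant as the data set optimised it on its own); a reaction energy of 6.3 kcal/mol in electronic energy at B3LYP-D3/TZVP in the gas phase (between the molecules of the two sides, each as the data set optimised it on its own).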